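Which bonds have to be made and broken in `C[C:5]1(C)[CH:4]=[CH:6][C:7](C=O)=[CH:1][S:3]1>>C[C:5](C)=[CH:4]/[CH:6]=[C:7](/C=O)[CH:1]=[S:3]`? The step drawn here, read from left to right, is a six-electron ring opening of a 2H-thiopyran, in which the bond from sulfur to the saturated ring carbon breaks, to an open-chain thiocarbonyl compound with a cis middle double bond. Follow the ring with me and you meet six atoms: S3, C5, C4, C6, C7 and C1. What sits on them? C5 carries two methyl groups besides its ring neighbours S3 and C4. C7 carries the formyl group, and C4, C6 and C1 carry one hydrogen each. S3 has only its two ring neighbours, C5 and C1. Where are the double bonds in the reactant? You find one between C4 and C6 and one between C7 and C1. Now the change itself: S3-C5 breaks, and no pair of atoms that stood apart in the reactant becomes bonded. What is new in the product? S3-C1 rises to a double bond, and S3 becomes the terminal sulfur of the thiocarbonyl group. C5-C4 rises to a double bond, and C5 becomes a chain end bearing the two methyl groups. C6-C7 rises to a double bond. C4-C6 drops to a single bond, and C7-C1 drops to a single bond. The geometries come from B3LYP-D3(BJ)/def2-SVP; the barriers, electronic energies in the gas phase, count from the reactant at its lowest located minimum. At B3LYP-D3(BJ)/def2-SVP this step's barrier is 22.2 kcal/mol, at ωB97M-V/def2-TZVP 29.8 kcal/mol: a move by +7.6 kcal/mol. The median move among 290 steps of its class computed alike is +8.0 kcal/mol; eight of ten of those steps lie between +7.2 kcal/mol and +8.5 kcal/mol: this step lies inside that span. For a next step computed alike expect the barrier at ωB97M-V/def2-TZVP within 0.8 kcal/mol of its barrier at B3LYP-D3(BJ)/def2-SVP plus the class's median: of the steps counted, eight of ten or more bear that out. With nothing added this step's barriers at B3LYP-D3(BJ)/def2-SVP and at ωB97M-V/def2-TZVP lie 7.6 kcal/mol apart; once the median is added the distance is 0.4 kcal/mol (the sum: 30.2 kcal/mol): within the allowance. This step is one of the 290 steps counted.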